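Notes to self on the methyl shift `N/[C-:3]=C/[N@@H+:2](N)[CH3:5]>>N/[C:3](=C/[NH:2]N)[CH3:5]`. What the forecaster could see: the two drawn structures, the list of bonds that change, and the method to be used. What it could not see: any energy, any length, any charge from the calculation.

Reading the structures as drawn. The reactant `[CH3:5][N@H+:2](N)/C=[C-:3]/N` carries a formal positive charge on N2 and a formal negative charge on C3. One carbon of the double bond stands between these two atoms. The methyl carbon C5 sits on N2. In the product `[CH3:5]/[C:3](N)=C\[NH:2]N` the methyl group sits on C3, and both formal charges are gone. So C5-N2 breaks and C5-C3 forms, and the reacting atoms make a ring of four atoms.

Now the forecast. The forecaster reasoned that cancelling both formal charges in a single step should release a lot of energy. It reasoned that the four-membered arrangement would still cost something, since the migrating carbon could not overlap well with both ends at once. The forecaster thought that the amino group on C3 would steady the reactant a little and so should add slightly to the barrier. Weighing the cost of the ring against the charge cancellation, the forecaster guessed its barrier. For the geometry, the forecaster pictured the methyl fragment bridging N2 and C3 almost symmetrically. It expected C5-N2 to be stretched, and it expected C5-C3 to be somewhat longer than that. The forecaster judged that breaking and making would be about equally advanced, so the saddle point should be central.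

On to the calculation, geometry to begin with. The path runs in one stage. The saddle point has a single imaginary frequency of 508i cm-1, and the calculation gives 2.37 Å for C5-C3 and 2.04 Å for C5-N2 at the transition state. For reference, the calculation gives C5-N2 at 1.49 Å at the reactant end of the path and C5-C3 at 1.50 Å at the product end of the path.

For the electronic side, the charges are IAO charges and the bond orders are of Wiberg's kind, in the IAO basis, at B3LYP-D3(BJ)/def2-SVP. The calculation gives a bond order of 0.43 for C5-C3 at the transition state and a bond order of 0.44 for C5-N2. As a single figure for the position of the saddle point, on average the two forming and breaking bonds stand at 48% of their change in bond order. For the charges, the calculation gives C3 with a charge of -0.28 e at the reactant end of the path and N2 with a charge of 0.05 e. The same two atoms appear as C3 with a charge of -0.13 e at the transition state and N2 with a charge of -0.10 e.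

Now the energies, and the convention for them: energies are given in electronic energy at ωB97M-V/def2-TZVP//B3LYP-D3(BJ)/def2-SVP in the gas phase, unless something else is named, and a barrier is counted from the minimum at the reactant end of the path. The calculation gives a barrier of 44.8 kcal/mol in electronic energy above the minimum at the reactant end of the path at ωB97M-V/def2-TZVP//B3LYP-D3(BJ)/def2-SVP in the gas phase. For the whole step it gives a reaction energy of -59.6 kcal/mol in electronic energy between the minima at the two ends of the path at ωB97M-V/def2-TZVP//B3LYP-D3(BJ)/def2-SVP in the gas phase.

Verdicts, item by item. On the height of the climb: the blind forecast of 21.0 kcal/mol for the barrier in electronic energy above the minimum at the reactant end of the path at ωB97M-V/def2-TZVP//B3LYP-D3(BJ)/def2-SVP in the gas phase came out 23.8 kcal/mol too low. On the forming bond: the blind forecast of 2.10 Å for C5-C3 at the transition state came out 0.27 Å too short. On the breaking bond: the forecast of 2.00 Å for C5-N2 came out 0.04 Å too short, which counts as a hit. On where the saddle point lies: the blind forecast that the transition state would be central holds: the saddle point is central.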